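Let us begin with what the forecaster could see, and what not. It saw the two drawn structures, the list of bonds that change, and the method to be used; it saw no number from the calculation. You see the same thing now: `N[C@@H:5]1C[C:3](=O)[N:7]1O>>N/[C:5](C[CH:3]=O)=[N:7]\O`.

What do the drawings tell you? The reactant `N[C@@H:5]1C[C:3](=O)[N:7]1O` is a ring of four atoms. C5 carries H5 and an amino group, N7 carries a hydroxy group, and C3 is the carbonyl carbon. N7 is bonded to both C5 and C3. In the product `N/[C:5](C[CH:3]=O)=[N:7]\O` the ring is open. C5-H5 breaks, C3-N7 breaks, and C3-H5 forms. C5-N7 rises to a double bond. The reacting atoms H5, C5, N7 and C3 form a ring of four atoms at the transition state.

How did the forecaster get from there to numbers? The forecaster pictured H5 as a hydride leaving C5 for the carbonyl carbon C3. It reasoned that the amino group and N7 would support C5 as the hydrogen departs. It reasoned that C3 would accept the hydrogen more readily once C3-N7 stretches. The forecaster thought that the hydrogen would have to bridge two carbons that cannot line up comfortably. On that ground it expected a high barrier of the kind it associated with thermal hydrogen shifts of one stage. For the geometry it expected the hydrogen to sit roughly between the two carbons, and it guessed that C5-H5 would be a little shorter than C3-H5. The forecaster judged that bond breaking and bond making would be about equally advanced, and it concluded that the transition state would be central.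

Now to the calculation, geometry before energy. The saddle point shows lengths of 1.69 Å for C5-H5 and 1.60 Å for C3-N7 and 1.49 Å for C3-H5 at the transition state. To read the bonding you need one definition: by bond order is meant the Wiberg bond order in the IAO basis, by charge the IAO charge, at B3LYP-D3(BJ)/def2-SVP on the data set's geometries. Around the migrating hydrogen the calculation gives a C5-H5 bond order of 0.27 at the transition state and a C3-H5 bond order of 0.41. Set the two breaking bonds side by side: the bond order of C5-H5 at the transition state, 0.27, is smaller than that of C3-N7, 0.73. The bond between C5 and N7 shows a C5-N7 bond order of 1.10 at the transition state. How far has each bond come? On the two breaking bonds: C5-H5 has made 71% of its change in bond order, and C3-N7 has made 39% of its change in bond order. On the forming bond: C3-H5 has made 45% of its change in bond order. And where does the charge sit? The calculation gives a charge of -0.12 e on H5, with a charge of 0.31 e on C5 and a charge of 0.38 e on C3.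

Before any energy, a word on the convention: barriers are counted from the reactant as the data set optimised it on its own; unless something else is named they are given in electronic energy, in the gas phase, at B3LYP-D3/TZVP. The RGD1 data set reports no path followed from this saddle point at a DFT level; it assigned the saddle point to this reaction with a trained classifier; the energies, at B3LYP-D3/TZVP, are the set's own, and the bond orders and charges are ours, at B3LYP-D3(BJ)/def2-SVP on the set's geometries. The data set lists this step in the opposite direction: the side told here as the reactant is the one that it lists as the product, and the barrier told here is counted from the data set's own energies of the saddle point and of that side. How high is the climb? The calculation gives a barrier of 72.8 kcal/mol in electronic energy at B3LYP-D3/TZVP in the gas phase (above the reactant as the data set optimised it on its own). Between the two sides it gives a reaction energy of -13.4 kcal/mol in electronic energy at B3LYP-D3/TZVP in the gas phase (between the molecules of the two sides, each as the data set optimised it on its own). For the way back it gives an 86.2 kcal/mol reverse barrier in electronic energy at B3LYP-D3/TZVP in the gas phase (above the product as the data set optimised it on its own).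

Now go through the forecast item by item. On the barrier: the blind forecast of 48.0 kcal/mol for the barrier in electronic energy at B3LYP-D3/TZVP in the gas phase (above the reactant as the data set optimised it on its own) was 24.8 kcal/mol too low. On the breaking bond to hydrogen: the blind forecast of 1.35 Å for C5-H5 at the transition state was 0.34 Å too short. On the forming bond to hydrogen: the forecast of 1.40 Å for C3-H5 was 0.09 Å too short, which counts as a hit. For the position you want one further figure: on average the three forming and breaking bonds stand at 51% of their change in bond order. On the look of the transition state: the blind forecast that the transition state would be central holds: the transition state is central.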